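Anyone handed this problem blind could see the drawn structures and the list of bonds that change, but could see no number from the calculation: no energy, no length, no bond order. Here is the drawing: `N#Cc1cccc([C:9]2=[CH:4][C@@H:3]([B:8]3OCCO3)[CH:2]=[CH:7]2)c1>>N#Cc1cccc([C:9]2=[CH:7][C@H:2]([B:8]3OCCO3)[CH:3]=[CH:4]2)c1`. The core is a five-membered carbon ring, and it carries a benzene ring with a cyano group. The boron group is a second five-membered ring, made of boron, two oxygens and two carbons. On the left, B8 sits on C3, and the double bonds of the core are C9-C4 and C2-C7. On the right, B8 sits on C2, B8-C3 is gone, and the double bonds are C7-C9 and C3-C4. C3-C4 rises to a double bond, and C2-C7 drops to a single bond. As drawn, from left to right, this step is a [1,5]-sigmatropic shift of a boryl group around a cyclopentadiene ring. The two sides of this step are mirror images of one molecule, which a drawing without stereo marks does not show: the step is degenerate.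

To the forecaster the barrier would hang on how acidic the boron was. It reasoned that the two oxygens would donate into the empty orbital on boron and blunt its hold on the ring electrons, and that this would raise the cost. The forecaster expected the aryl group on C9 to add only a little to that cost. Some lost ring conjugation in the bridged geometry should add a further charge. The forecaster concluded that the barrier should come from these costs together. The forecaster reasoned that two equal sides should put the transition state midway, and it pictured a central saddle point with boron bridging C2 and C3 at equal distances. The forecaster argued that C2 and C3 were directly bonded, so both boron-carbon separations should be fairly short at that point, and it guessed one length for B8-C2 and B8-C3.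

Now for the calculation. Throughout, the level is B3LYP-D3(BJ)/def2-SVP in the gas phase, the energies are given in electronic energy and a barrier is counted from the minimum at the reactant end of the path, unless something else is named. The step comes with a reaction energy of -0.1 kcal/mol at B3LYP-D3(BJ)/def2-SVP in the gas phase, in electronic energy, between the minima at the two ends of the path. The climb itself is a 13.2 kcal/mol barrier at B3LYP-D3(BJ)/def2-SVP in the gas phase, in electronic energy, above the minimum at the reactant end of the path. The blind forecast of 24.0 kcal/mol for the barrier in electronic energy above the minimum at the reactant end of the path at B3LYP-D3(BJ)/def2-SVP in the gas phase came out 10.8 kcal/mol too high.

On to the boron and its two carbons. The optimised structures have B8-C3 measuring 1.58 Å at the reactant end of the path and B8-C2 measuring 1.58 Å at the product end of the path. Between them, the calculation places B8-C2 measuring 1.78 Å at the transition state. The forecast of 2.00 Å for B8-C2 came out 0.22 Å too long. The other bond has B8-C3 measuring 1.77 Å. The forecast of 2.00 Å for B8-C3 came out 0.23 Å too long.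

To see how the electrons shift, a word on the measures: the bond orders are of Wiberg's kind, in the IAO basis and the charges are IAO charges. Along the path the bonds change in one stage. The boron itself appears as B8 with a charge of 0.50 e at the reactant end of the path and B8 with a charge of 0.50 e at the transition state. The carbon it leaves appears as C3 with a charge of -0.26 e at the reactant end of the path and C3 with a charge of -0.20 e at the transition state. The carbon it reaches appears as C2 with a charge of -0.13 e at the reactant end of the path and C2 with a charge of -0.20 e at the transition state.

The bonds around the boron come next, where the computed structure has B8-C2 with a bond order of 0.50 and B8-C3 with a bond order of 0.51. The ring bonds next to those two carbons show C3-C4 with a bond order of 1.30 and C2-C7 with a bond order of 1.32. The ring bonds at C9 show C7-C9 with a bond order of 1.39 and C9-C4 with a bond order of 1.40. How far has each boron bond come? B8-C2 stands at 53% of its change in bond order, and B8-C3 stands at 45% of its change in bond order. On average the two forming and breaking bonds stand at 49% of their change in bond order. The blind forecast that the transition state would be central holds: the saddle point is central.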